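Let me start with what is drawn. `C[C:7](=[CH2:6])[C:5](F)=[CH2:8].Fc1cc(F)cc(C[CH:3]=[O:4])c1>>C[C:7]1=[C:5](F)[CH2:8][O:4][C@H:3](Cc2cc(F)cc(F)c2)[CH2:6]1`

On the four-carbon chain, C7 carries a methyl group and C5 carries a fluorine atom. C6 and C8 are methylene ends. On the other partner, C3 is an aldehyde carbon with O4 double-bonded to it. A methylene group links C3 to a benzene ring with two fluorine atoms.

Now the bonds. C6-C3 forms. C8-O4 forms. C7-C5 rises to a double bond. C6-C7 drops to a single bond, C5-C8 drops to a single bond, and C3-O4 drops to a single bond. I walk around the drawn product: C3, O4, C8, C5, C7, C6, and back to C3. That makes six ring atoms, one of them oxygen. The fluorine atom stays on C5, the methyl group stays on C7, and the arm with the benzene ring stays on C3.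

The step drawn here, read from left to right, is a hetero-Diels-Alder reaction of a diene with a heterodienophile.

At the saddle point the reacting atoms form a ring of six atoms, and the shape is exo. How high is the barrier? How much energy does the step release? How far do these numbers differ from level to level? I will go one level at a time. For each I want the barrier, the reaction energy and the shift against the geometry's own level.

Here the level is B3LYP-D3(BJ)/def2-SVP in the gas phase, energies are told in electronic energy and a barrier is measured from the separated molecules, save where something else is named. That same level optimised the saddle point and the minima on both sides, and each other level below is a single point on those geometries.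

My starting entry is a barrier of 19.6 kcal/mol at B3LYP-D3(BJ)/def2-SVP in the gas phase, in electronic energy, above the separated molecules. For the whole step I write down a reaction energy of -28.7 kcal/mol at B3LYP-D3(BJ)/def2-SVP in the gas phase, in electronic energy, between the separate, relaxed molecules of the two sides.

Next I keep the basis set and take B3LYP/def2-SVP. On the same geometries I get a barrier of 28.3 kcal/mol at B3LYP/def2-SVP//B3LYP-D3(BJ)/def2-SVP in the gas phase, in electronic energy, above the separated molecules. The step as a whole comes to a reaction energy of -21.9 kcal/mol at B3LYP/def2-SVP//B3LYP-D3(BJ)/def2-SVP in the gas phase, in electronic energy, between the separate, relaxed molecules of the two sides. Set against B3LYP-D3(BJ)/def2-SVP, B3LYP/def2-SVP//B3LYP-D3(BJ)/def2-SVP raises the barrier, counted from the separated molecules, by 8.7 kcal/mol; both barriers are in electronic energy in the gas phase.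

Now I change the functional and the basis set at once, with PBE0-D3(BJ)/def2-TZVP. I note a barrier of 20.4 kcal/mol at PBE0-D3(BJ)/def2-TZVP//B3LYP-D3(BJ)/def2-SVP in the gas phase, in electronic energy, above the separated molecules. Beside it goes a reaction energy of -31.8 kcal/mol at PBE0-D3(BJ)/def2-TZVP//B3LYP-D3(BJ)/def2-SVP in the gas phase, in electronic energy, between the separate, relaxed molecules of the two sides. Set against B3LYP-D3(BJ)/def2-SVP, PBE0-D3(BJ)/def2-TZVP//B3LYP-D3(BJ)/def2-SVP moves the barrier, counted from the separated molecules, by 0.8 kcal/mol: the two values count as about the same; both barriers are in electronic energy in the gas phase.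

One level remains on my list: ωB97X-D/6-311+G(d,p). On the same geometries it brings a barrier of 24.3 kcal/mol at ωB97X-D/6-311+G(d,p)//B3LYP-D3(BJ)/def2-SVP in the gas phase, in electronic energy, above the separated molecules. For the whole step I enter a reaction energy of -28.8 kcal/mol at ωB97X-D/6-311+G(d,p)//B3LYP-D3(BJ)/def2-SVP in the gas phase, in electronic energy, between the separate, relaxed molecules of the two sides. Set against B3LYP-D3(BJ)/def2-SVP, ωB97X-D/6-311+G(d,p)//B3LYP-D3(BJ)/def2-SVP raises the barrier, counted from the separated molecules, by 4.7 kcal/mol; both barriers are in electronic energy in the gas phase.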